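Notes to self on this one. The forecaster could see the structures, the bonds that change, the level, the medium and what was asked; no number of the calculation reached it. The step on the page is `c1ccc([C:2](/[CH:9]=[CH:6]/COC[CH:8]=[CH2:7])=[CH2:5])nc1>>c1ccc([C:2]2=[CH:9][C@@H:6]3COC[C@@H:8]3[CH2:7][CH2:5]2)nc1`. The step drawn here, read from left to right, is an intramolecular Diels-Alder reaction.

Reading the atoms off the drawing: C5 is the terminal methylene of the diene, and it is attached to C2, which also carries the pyridyl group. C2 is joined to C9, and C9 is double-bonded to C6. From C6 an arm runs through a methylene, an oxygen and a second methylene to C8, and C8 is double-bonded to the terminal carbon C7. So C5, C2, C9 and C6 make up the diene, and C8 and C7 make up the alkene partner, tied to it by a three-atom arm. Two bonds form, C6-C8 and C5-C7. As drawn, C2-C5, C6-C9 and C8-C7 each drop to a single bond, and C9-C2 rises to a double bond. The product as drawn has a six-membered carbocycle fused to a five-membered ring that holds the oxygen.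

The forecaster reasoned that neither partner was strongly activated, and it judged the electronic push between them to be weak. It expected the arm to remove much of the entropic cost of bringing the ends together. It also expected the bending of so short an arm to add some cost back. The forecaster inferred its figure for the barrier from that balance.

Next, the two forming bonds. The forecaster reasoned that C6-C8 would close the smaller ring, and that the arm would push those two carbons close together. The pyridyl group on C2 was thought, probably mistakenly, to draw the reactive character of the diene toward C6; such a group usually favours the adjacent end, C5. It expected C6-C8 to be the shorter of the two at the transition state, and it expected C5-C7, between the two free ends, to be the longer one. The forecaster pictured both bonds as still unfinished and the diene as only partly rearranged, and it concluded that the transition state would be central.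

Now the calculation. Energies are given in free energy (harmonic, 1 atm) at ωB97M-V/def2-TZVP//B3LYP-D3(BJ)/def2-SVP in the gas phase, unless something else is named, and a barrier is counted from the reactant at its lowest located minimum. The step as a whole comes with a reaction energy in free energy (harmonic, 1 atm) between the separate, relaxed molecules of the two sides at ωB97M-V/def2-TZVP//B3LYP-D3(BJ)/def2-SVP in the gas phase that comes to -36.4 kcal/mol. The path runs in one stage. Two checks on the surroundings come next. Going from the gas phase to the SMD (solvation model based on density) continuum model of acetonitrile at B3LYP-D3(BJ)/def2-SVP, in electronic energy, moves the barrier, counted from the reactant at its lowest located minimum, by 0.1 kcal/mol, which counts as about the same. Going from the gas phase to the SMD (solvation model based on density) continuum model of toluene at B3LYP-D3(BJ)/def2-SVP, in electronic energy, moves the barrier, counted from the reactant at its lowest located minimum, by 0.2 kcal/mol, which counts as about the same. How high is the climb itself? On the geometries optimised at B3LYP-D3(BJ)/def2-SVP, the saddle point's and those of the minima on both sides, the barrier in free energy (harmonic, 1 atm) above the reactant at its lowest located minimum in the gas phase comes to 19.7 kcal/mol at B3LYP-D3(BJ)/def2-SVP, 19.5 kcal/mol at B3LYP-D3(BJ)/6-31G(d), 24.6 kcal/mol at M06-2X/def2-TZVP, 25.4 kcal/mol at ωB97X-D/6-311+G(d,p) and 25.1 kcal/mol at ωB97M-V/def2-TZVP. The blind forecast of 29.0 kcal/mol for the barrier in free energy (harmonic, 1 atm) above the reactant at its lowest located minimum at ωB97M-V/def2-TZVP//B3LYP-D3(BJ)/def2-SVP in the gas phase came out 3.9 kcal/mol too high.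

On to the geometry of the saddle point. The optimised cis structure has C6-C8 measuring 2.38 Å at the transition state. The forecast of 2.15 Å for C6-C8 came out 0.23 Å too short. The other forming bond comes next, and here the same structure has C5-C7 measuring 2.18 Å. The forecast of 2.35 Å for C5-C7 came out 0.17 Å too long. For scale, the path ends on C6-C8 measuring 1.54 Å at the product end of the path and C5-C7 measuring 1.53 Å.

Bond orders next. Charges are IAO charges and bond orders are Wiberg bond orders in the IAO basis, at B3LYP-D3(BJ)/def2-SVP. The bond order of C6-C8 at the transition state, 0.26, is smaller than that of C5-C7, 0.39. Around the diene, the optimised structure shows a bond order of 1.44 for C2-C5 at the transition state, a bond order of 1.30 for C9-C2 and a bond order of 1.56 for C6-C9. The alkene of the arm shows a bond order of 1.55 for C8-C7. For the two new bonds, C6-C8 stands at 26% of its change in bond order, and C5-C7 stands at 38% of its change in bond order. The two forming bonds have made 32% of their change in bond order on average. The pair comes with a synchronicity of 0.81 at the transition state. The blind forecast that the transition state would be central does not hold: the saddle point is early.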